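Silyl step, notes for later. Start at the reactant end of the path, with every bond still as drawn on the left: `C[N:9]([SiH3:8])[C:5](C1CC1)=[O:1]`. N9 carries three groups: a methyl group, the silyl group through Si8, and the carbonyl carbon C5. C5 holds O1 by a double bond and also carries the cyclopropyl ring, a ring of three carbons that takes no part in the drawn change. O1 has one neighbour, C5. Si8 has three hydrogens and one further neighbour, N9.

Now the whole step, left to right: `C[N:9]([SiH3:8])[C:5](C1CC1)=[O:1]>>C/[N:9]=[C:5](\C1CC1)[O:1][SiH3:8]`. The step drawn here, read from left to right, is a 1,3-shift of a silyl group from nitrogen to oxygen.

Reading the two sides against each other: Si8-O1 is the new bond and Si8-N9 breaks. N9-C5 rises to a double bond, and C5-O1 drops to a single bond. The methyl group stays on N9, and the cyclopropyl ring stays on C5. That is all the drawing gives. Several things remain to pin down, each in its place below.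

Conventions, for my own later reading. What follows is electronic energy at B3LYP-D3(BJ)/def2-SVP in the gas phase wherever nothing else is named, with each barrier counted from the minimum at the reactant end of the path. The bond orders are of Wiberg's kind, in the IAO basis and the charges are IAO charges.

The path runs in one stage.

Where does the transition state lie? The transition state comes at 49% of the stretch of the path in which the bonds change.

And how far have the bond changes come there? Judged by how far the bond changes have come at the transition state, 53% on average (under 40% early, over 60% late), the transition state is central; the per cent of the stretch says where it lies on the way, which is another measure.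

The atom to watch from here on is Si8, joined to N9 on the left of the drawing and to O1 on the right.

What do Si8-O1 and Si8-N9 look like at the transition state? 49% into the stretch of the path in which the bonds change, the electronic energy at B3LYP-D3(BJ)/def2-SVP in the gas phase stands at 13.3 kcal/mol above the minimum at the reactant end of the path; Si8-O1 is 1.92 Å long (bond order 0.46), Si8-N9 is 2.02 Å long (0.47).

How high is the barrier? The calculation gives a barrier in electronic energy above the minimum at the reactant end of the path at B3LYP-D3(BJ)/def2-SVP in the gas phase that comes to 13.3 kcal/mol. Right beside it stands a barrier in electronic energy above the minimum at the reactant end of the path at ωB97M-V/def2-TZVP//B3LYP-D3(BJ)/def2-SVP in the gas phase that comes to 11.2 kcal/mol.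

Stay with Si8-O1 and Si8-N9 once more: 99% into the stretch of the path in which the bonds change, the electronic energy at B3LYP-D3(BJ)/def2-SVP in the gas phase stands at 7.1 kcal/mol above the minimum at the reactant end of the path; Si8-O1 is 1.74 Å long (bond order 0.70), Si8-N9 is 2.53 Å long (0.14). For the step as a whole, the calculation finds a reaction energy in electronic energy between the minima at the two ends of the path at B3LYP-D3(BJ)/def2-SVP in the gas phase that comes to 6.3 kcal/mol.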